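The reactant `CC(C)[C@@H:7]1[C:1](=O)[CH:2]=[C:4]1Cl` is drawn as a four-membered ring.

Its atoms are easily told apart. C1 carries the carbonyl oxygen. C2 carries a hydrogen and is drawn with a double bond to C4, and C4 carries the chlorine. C7 is the stereocentre: it carries an isopropyl group and a hydrogen, and it links C4 to C1.

Which bonds change on opening? C1-C7 breaks. C1-C2 rises to a double bond, C4-C7 rises to a double bond, and C2-C4 drops to a single bond. C1 ends up as the ketene carbon bound to oxygen.

Where do the two paths part? They change the same bonds and go by the name of the alkene they make at C4-C7. The Z-alkene path, with its reacting atoms labelled, is `CC(C)[C@@H:7]1[C:1](=O)[CH:2]=[C:4]1Cl>>CC(C)/[CH:7]=[C:4](\Cl)[CH:2]=[C:1]=O`. The E-alkene path is `CC(C)[C@@H:7]1[C:1](=O)[CH:2]=[C:4]1Cl>>CC(C)/[CH:7]=[C:4](/Cl)[CH:2]=[C:1]=O`. In `CC(C)/C=C(\Cl)C=C=O` the isopropyl group stands cis to the chlorine, and in `CC(C)/C=C(/Cl)C=C=O` it stands trans to the chlorine.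

What might the structures lead one to expect? The forecaster pictured the two paths as the two senses of rotation at C7. The forecaster reasoned that the Z-alkene would need the isopropyl group to turn outward and the hydrogen to turn inward. The E-alkene path would turn the isopropyl group inward, toward the breaking bond and the incipient ketene. The forecaster argued that a branched group turned inward would be pressed against the carbonyl oxygen and the ring framework. The forecaster reasoned that a filled alkyl orbital would also repel the developing pi system. The forecaster judged that the chlorine could not counter this preference because C4 would not rotate. The forecaster expected that the Z-alkene path would have the lower barrier and guessed a definite size for the gap.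

How high are the two barriers? A word on the scale comes before them: energies are given in electronic energy at ωB97M-V/def2-TZVP//B3LYP-D3(BJ)/def2-SVP in the gas phase, unless something else is named, and a barrier is counted from the minimum at the reactant end of the path. The blind forecast that the Z-alkene path would have the lower barrier holds: the barrier in electronic energy above the minimum at the reactant end of the path at ωB97M-V/def2-TZVP//B3LYP-D3(BJ)/def2-SVP in the gas phase on the Z-alkene path, 26.4 kcal/mol, is lower than that on the E-alkene path, 29.8 kcal/mol. On the size of the separation, the blind forecast of 4.0 kcal/mol for the gap by which the Z-alkene path would lie below the other, both barriers taken in electronic energy above the minimum at the reactant end of the path at ωB97M-V/def2-TZVP//B3LYP-D3(BJ)/def2-SVP in the gas phase, came out 0.6 kcal/mol too large, which counts as a hit.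

For the two paths, the barrier in electronic energy above the minimum at the reactant end of the path at ωB97M-V/def2-TZVP//B3LYP-D3(BJ)/def2-SVP in the gas phase of the Z-alkene path lies 3.4 kcal/mol below that of the E-alkene path. The Z-alkene path is favoured over the E-alkene path, of the paths computed.

What do the two saddle points look like from the side of the bonds? The bond orders are of Wiberg's kind, in the IAO basis, at B3LYP-D3(BJ)/def2-SVP. For the breaking bond, the share of its change in bond order that C1-C7 has made at the E-alkene transition state, 59%, and that at the Z-alkene transition state, 56%, are about the same. Along the reaction coordinate, the transition state is central in both paths.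

And what of the two ends of the paths, the reactant and each product? The reaction energy in electronic energy between the minima at the two ends of the path at ωB97M-V/def2-TZVP//B3LYP-D3(BJ)/def2-SVP in the gas phase on the E-alkene path, 0.6 kcal/mol, and that on the Z-alkene path, 0.3 kcal/mol, are about the same.

One further reading of the same two transition states remains. The calculation also holds a barrier on the Z-alkene path of 23.3 kcal/mol in electronic energy above the minimum at the reactant end of the path at B3LYP-D3(BJ)/def2-SVP in the gas phase. Beside it stands a barrier on the E-alkene path of 26.9 kcal/mol in electronic energy above the minimum at the reactant end of the path at B3LYP-D3(BJ)/def2-SVP in the gas phase.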